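What the forecaster could see was the drawn structures and the list of bonds that change. What it could not see was any number of the calculation. The reaction as drawn is `C[C:7](/[N:6]=[N:9]\[C:5](N)=O)=[CH2:3]>>C[C:7](=[N+:6]=[N-:9])[CH2:3][C:5](N)=O`.

Which bonds have to change? On the left, C5 carries an amino group and a carbonyl oxygen and is bonded to N9. C7 carries a methyl group and N6, and it is double-bonded to the methylene end C3. On the right, C5 is bonded to C3, and N6 and N9 make up a diazo unit on C7. So C5-C3 forms and C5-N9 breaks. C7-C3 drops to a single bond and C7-N6 rises to a double bond. No hydrogen moves.

How high should the barrier be? The forecaster reasoned that a shift of a saturated carbon across such a frame would be costly. It argued that the carbonyl on C5 could engage the frame and let C5 keep partial bonding to N9 while it built bonding to C3. The forecaster expected the amino group to ease the partial cationic character of C5 in the crossing. It reasoned that the departing N9 would join a diazo unit able to hold negative charge well. The forecaster concluded that these effects would keep the barrier from being prohibitive. It judged that the cyclic crossing would still exact a price, and it named a figure.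

What should the crossing look like? The forecaster pictured a bridged structure with C5 roughly equidistant from N9 and C3. It reasoned that both bonds to C5 would be normal single bonds and that the two end forms would be comparable in stability. It expected an almost symmetric crossing, with the breaking bond slightly the shorter of the two. The forecaster concluded that the transition state would be central.

How high is the barrier in the calculation? Unless something else is named, an energy here is an electronic energy at M06-2X/def2-TZVP on geometries from B3LYP-D3(BJ)/def2-SVP in the gas phase, and a barrier is counted from the minimum at the reactant end of the path. The balance of the step comes out as a -15.2 kcal/mol reaction energy in electronic energy between the minima at the two ends of the path at M06-2X/def2-TZVP//B3LYP-D3(BJ)/def2-SVP in the gas phase. At this level the product lies further below the reactant than the forecaster's guess of comparable stability implied. The climb itself comes out as a 46.7 kcal/mol barrier in electronic energy above the minimum at the reactant end of the path at M06-2X/def2-TZVP//B3LYP-D3(BJ)/def2-SVP in the gas phase. The blind forecast of 32.0 kcal/mol for the barrier in electronic energy above the minimum at the reactant end of the path at M06-2X/def2-TZVP//B3LYP-D3(BJ)/def2-SVP in the gas phase was 14.7 kcal/mol too low.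

Where does C5 stand on its way from N9 to C3? Two lengths frame the question: the path has a C5-N9 distance of 1.45 Å at the reactant end of the path and a C5-C3 distance of 1.54 Å at the product end of the path. The structure between them carries a single imaginary frequency of 651i cm-1. Toward C3, the optimised geometry shows a C5-C3 distance of 2.06 Å at the transition state. The forecast of 2.05 Å for C5-C3 was 0.01 Å too short, which counts as a hit. Toward N9, the computed geometry has a C5-N9 distance of 2.10 Å. The forecast of 1.95 Å for C5-N9 was 0.15 Å too short, which counts as a hit.

How far have the bonds come? Charges are IAO charges and bond orders are Wiberg bond orders in the IAO basis, at B3LYP-D3(BJ)/def2-SVP. The two bonds around C5 carry a C5-C3 bond order of 0.44 at the transition state and a C5-N9 bond order of 0.38. Around the frame, the calculation has an N9-N6 bond order of 2.08, a C7-C3 bond order of 1.38 and a C7-N6 bond order of 1.26. C5-C3 has made 46% of its change in bond order, and C5-N9 has made 61% of its change in bond order. The two forming and breaking bonds have made 54% of their change in bond order on average. Along the path the bonds change in one stage. The blind forecast that the transition state would be central holds: the saddle point is central.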